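Let us start with what the drawing gives us. The reactant `[H]/[N:7]=[CH:6]/[CH:1]1O[CH:9]1[CH:5](C)C` has an epoxide whose two carbons are C1 and C9. C1 carries the imine carbon C6, which is doubly bonded to N7. C9 carries C5, the isopropyl carbon, with two methyl groups and the hydrogen H5. In the product `C[C:5](C)=[CH:9]O/[CH:1]=[CH:6]\[NH2:7]` the oxygen still joins C9 and C1, and the three-membered ring is gone.

Now we list the bonds. N7-H5 forms. C5-H5 breaks. C9-C1 breaks. C5-C9 rises to a double bond, C1-C6 rises to a double bond, and N7-C6 drops to a single bond. Counting H5, C5, C9, C1, C6 and N7, the reacting atoms make a ring of six atoms at the transition state.

What would one say from the structures alone? The forecaster pictured the electrons moving round this six-membered cycle in one go, and it expected a single transition state with no intermediate. The forecaster reasoned that in hydrogen transfers of this kind the old bond to carbon is stretched while the new bond to nitrogen is still long, so C5-H5 should change before N7-H5. The forecaster argued that opening the small ring gives the reaction a push, and it expected the transition state to lie midway. The forecaster thought that the ring opening, the tertiary carbon and the methyl groups on the new double bond should ease the barrier. It also thought that moving the hydrogen across the six-membered array should cost something.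

Before we walk the path, two conventions. For the energies, energies are given in electronic energy at B3LYP-D3(BJ)/def2-SVP in the gas phase, unless something else is named, and a barrier is counted from the minimum at the reactant end of the path. For the bonds, the bond orders are of Wiberg's kind, in the IAO basis.

We look at a point on the way up, and we watch where H5 stands between C5 and N7 and how long the epoxide carbon-carbon bond is. The calculation gives us this stage of the molecule: 23% into the stretch of the path in which the bonds change, the electronic energy at B3LYP-D3(BJ)/def2-SVP in the gas phase stands at 19.6 kcal/mol above the minimum at the reactant end of the path; N7-H5 is 1.71 Å long (bond order 0.10), C5-H5 is 1.09 Å long (0.81), C9-C1 is 1.64 Å long (0.83).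

Next we ask where the top is and how high. The calculation gives a barrier of 34.3 kcal/mol in electronic energy above the minimum at the reactant end of the path at B3LYP-D3(BJ)/def2-SVP in the gas phase. Beside it stands a barrier of 40.4 kcal/mol in electronic energy above the minimum at the reactant end of the path at ωB97M-V/def2-TZVP//B3LYP-D3(BJ)/def2-SVP in the gas phase. On the height: the blind forecast of 31.0 kcal/mol for the barrier in electronic energy above the minimum at the reactant end of the path at B3LYP-D3(BJ)/def2-SVP in the gas phase came out 3.3 kcal/mol too low. On the place of the top: the blind forecast that the transition state would be central holds: judged by how far the bond changes have come, the transition state is central.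

How do the bond changes relate to one another? For the new bond to nitrogen and the ring bond, the calculation finds that along the path N7-H5 and C9-C1 change together. On the two bonds to H5: the blind forecast that C5-H5 would change before N7-H5 along the path stays open: the calculation does not settle it. On the shape of the path: the forecast that the path would run in one stage holds: the path runs in one stage.

Finally we go to the product end and look at the same three distances again, with H5 now on nitrogen: 98% into the stretch of the path in which the bonds change, the electronic energy at B3LYP-D3(BJ)/def2-SVP in the gas phase stands at 10.4 kcal/mol above the minimum at the reactant end of the path; N7-H5 is 1.02 Å long (bond order 0.86), C5-H5 is 1.94 Å long (0.04), C9-C1 is 2.08 Å long (0.08).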